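The forecaster looked at the two structures and thought at once of the nitro group. The step as drawn is `C1CC[CH:6]=[N+:5]([O-:1])C1.C/[CH:4]=[CH:3]\[N+](=O)[O-]>>C[C@H:4]1[O:1][N:5]2CCCC[C@H:6]2[C@H:3]1[N+](=O)[O-]`. As drawn, from left to right, this step is a 1,3-dipolar cycloaddition of a nitrone to an alkene. Partner A is `[O-:1][N+:5]1=[CH:6]CCCC1`, which bears O1, N5 and C6, and partner B is `C/[CH:4]=[CH:3]\[N+](=O)[O-]`, which bears C3 and C4.

Read off the drawing, partner A is a six-membered ring that holds the double bond C6-N5, with O1 sitting on N5. Partner B carries the nitro group on C3 and a methyl group on C4, and the two groups stand cis across the double bond C3-C4. Two bonds form, C6-C3 and O1-C4, and a five-membered ring closes through O1, N5, C6, C3 and C4. C6-N5 drops to a single bond, and C3-C4 drops to a single bond.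

The forecaster reasoned that the nitro group would pull electron density out of the alkene and make C4 the electrophilic site. It reasoned that O1 should be the nucleophilic end of partner A. The forecaster expected the filled orbital of partner A to feed the empty orbital of partner B. The forecaster argued that such complementary polarisation should ease the barrier. It reasoned that the cis geometry and the methyl group should add something back. The forecaster guessed a single figure for the barrier from that balance. Both new bonds should still be long at the transition state, with O1-C4 the shorter of the two. The forecaster concluded that the transition state should be early.

Now to what the calculation has to say, beginning with the shape of the path. The path has a single stage, and its saddle point has a single imaginary frequency of 279i cm-1. Both new contacts take part in that vibration: of the stretching of the two forming bonds in the imaginary mode, C6-C3 makes up 46%, and of the stretching of the two forming bonds in the imaginary mode, O1-C4 makes up 54%.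

Take the contact between the two carbons. The optimised structure has a C6-C3 distance of 2.39 Å at the transition state. The forecast of 2.30 Å for C6-C3 is 0.09 Å shorter than the calculated value and counts as a hit. The oxygen end of the ring is the other place to look, and there the structure has an O1-C4 distance of 1.70 Å. The forecast of 2.15 Å for O1-C4 is 0.45 Å longer than the calculated value. Following the path through to its end gives a C6-C3 distance of 1.56 Å at the product end of the path and an O1-C4 distance of 1.44 Å.

Distances alone tell a chemist only part of the story. To gauge progress, by bond order is meant the Wiberg bond order in the IAO basis, by charge the IAO charge, at B3LYP-D3(BJ)/def2-SVP. The saddle point has a C6-C3 bond order of 0.25 at the transition state and an O1-C4 bond order of 0.62. Among the bonds already present in the reactants, it has a C6-N5 bond order of 1.46, a C3-C4 bond order of 1.23 and an O1-N5 bond order of 1.09. Put as progress, C6-C3 stands at 25% of its change in bond order, and O1-C4 stands at 65% of its change in bond order. On average the two forming bonds stand at 45% of their change in bond order. The blind forecast that the transition state would be early does not hold: this is a central transition state.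

On the sequence of the two new bonds, along the path C6-C3 lags behind O1-C4, and the calculation gives a synchronicity of 0.55 at the transition state. Charge has moved between the two molecules as well. Partner A has given up 0.25 e of charge at the transition state, and partner B has taken up 0.25 e of charge at the transition state.

What remains is the price of all this. The level is ωB97M-V/def2-TZVP//B3LYP-D3(BJ)/def2-SVP in the gas phase, the energies are given in enthalpy and a barrier is counted from the separated molecules, unless something else is named. The bill opens with 10.5 kcal/mol of electronic energy to distort partner A into its transition-state shape at B3LYP-D3(BJ)/def2-SVP in the gas phase. Next on it stands 21.7 kcal/mol of electronic energy to distort partner B into its transition-state shape at B3LYP-D3(BJ)/def2-SVP in the gas phase. Opposite that bill the calculation sets an electronic interaction energy of -37.4 kcal/mol between the two distorted partners at the transition state at B3LYP-D3(BJ)/def2-SVP in the gas phase. The step as a whole has a reaction energy that comes to -33.6 kcal/mol between the separate, relaxed molecules of the two sides, in enthalpy at ωB97M-V/def2-TZVP//B3LYP-D3(BJ)/def2-SVP in the gas phase.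

That leaves the climb, the figure any synthetic chemist looks for. The climb comes out as a barrier of 9.7 kcal/mol above the complex of the two partners, in enthalpy at ωB97M-V/def2-TZVP//B3LYP-D3(BJ)/def2-SVP in the gas phase. Taken from the separated molecules, the step has a barrier of 1.0 kcal/mol above the separated molecules, in enthalpy at ωB97M-V/def2-TZVP//B3LYP-D3(BJ)/def2-SVP in the gas phase. The blind forecast of 13.0 kcal/mol for the barrier in enthalpy above the separated molecules at ωB97M-V/def2-TZVP//B3LYP-D3(BJ)/def2-SVP in the gas phase lies 12.0 kcal/mol over the calculated value.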